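The bonds to be made and broken go by the atom labels in this reaction: `C/[CH:4]=[N+:1](/C)[CH2-:6].C[CH3:9]>>C[CH2:4][N:1](C)[CH2:6][CH2:9]C`. What changes in this step is this: a carbon-carbon bond forms, a carbon-hydrogen bond forms, a carbon-hydrogen bond breaks and a carbon-nitrogen double bond becomes a single bond; the class of this step holds steps that start from two molecules, taken from a public data set and computed anew, that share one pattern of such changes with it. The class takes in which changing bonds share an atom and leaves out all else in a structure; in size the members go up to 10 non-hydrogen atoms.

C6-C9 is the new carbon-carbon bond and C4-H9 the new carbon-hydrogen bond, while C9-H9 breaks. One molecule is `[CH2-:6]/[N+:1](C)=[CH:4]\C`, a small azomethine ylide with four carbons. N1 carries a formal positive charge and three carbons: a methyl group, C4 through a double bond and C6 through a single bond. C6 is a methylene end with a formal negative charge. C4 bears one hydrogen and a methyl group. The other molecule is ethane, `C[CH3:9]`: C9 is one of its two methyl carbons, and H9 is one of the three hydrogens on C9. C6 takes up C9 and C4 takes up H9, with C6 bonded to C9 in place of H9. C4-N1 drops to a single bond. At the saddle point the reacting atoms form a ring of five atoms: N1, C6, C9, H9 and C4. The product, `C[CH2:9][CH2:6][N:1](C)[CH2:4]C`, is a neutral tertiary amine. New in it are C6-C9, the middle link of a propyl group on N1, and C4-H9, on the methylene carbon of an ethyl group on N1. N1 now bears methyl, ethyl and propyl groups and no charge, and C6 carries no charge.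

The two barriers are taken from the separated molecules; one level serves throughout, B3LYP-D3(BJ)/def2-SVP, for geometries and harmonic frequencies too; free energies are for ideal gases at 1 atm each, 298.15 K; in this class two molecules meet at the saddle point. To the electronic barrier are added the changes in zero-point energy and thermal enthalpy and the entropy term, which is minus the temperature times the change in entropy. This step's barrier is 35.1 kcal/mol in electronic energy and 45.2 kcal/mol in free energy: a correction of +10.1 kcal/mol. +11.3 kcal/mol is the entropy term by itself: where two molecules moved and turned freely, one unit does so at the saddle point, and the rest has become vibration. In the 64 steps counted for this class the median correction is +9.7 kcal/mol, four in five from +8.0 kcal/mol to +11.4 kcal/mol; this step's correction lies inside that range. With only the electronic barrier of a further step in hand: add 9.7 kcal/mol, keep 1.7 kcal/mol as margin; at least four of five counted steps lay inside. Applied here the rule yields 44.8 kcal/mol, the calculation 45.2 kcal/mol; that leaves 0.4 kcal/mol, which is inside the margin.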